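I start with what the forecaster could see. It had the drawn structures, the list of bonds that change, the level and the medium. It had no number from the calculation. I put myself in that seat and read the structures.

The reactant is `NC(C=O)[CH:2]([OH:9])[NH2:4]`. C2 carries a hydrogen, a hydroxyl group, an amino group and the rest of the chain. The products are `[H]/[O+:9]=[C-:2]/C(N)C=O` and `[NH3:4]`. C2-H2 breaks. C2-N4 breaks. N4-H2 forms. Both bonds that break sit on the same carbon, so H2 hops from C2 to the nitrogen next to it, and the reacting atoms make a ring of three. Ammonia leaves. C2 stays behind with two neighbours, drawn with a negative formal charge beside a positive oxygen.

Now the forecast. The forecaster reasoned that the lone pair on the hydroxyl oxygen would feed into the empty orbital on C2. It thought that this donation should cut the price of the step. The forecaster argued that the shift of H2 onto the leaving nitrogen would still be costly because lone pair and breaking bond would have to reorganize at one carbon. It expected the step to cost energy overall, since an amine would turn into a divalent carbon and ammonia. On the geometry, the forecaster reasoned that such a costly step should have a transition state looking like the products. It expected the bond from C2 to nitrogen to be largely gone there, and the bond from nitrogen to H2 would be on its way to its final length. It guessed late.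

I turn to the calculation, geometry first. The reactant end shows a C2-N4 distance of 1.44 Å at the reactant end of the path and a C2-H2 distance of 1.11 Å. At the saddle point the calculation gives N4-H2 at 1.31 Å and C2-H2 at 1.24 Å and C2-N4 at 2.16 Å at the transition state. The product end has an N4-H2 distance of 1.02 Å at the product end of the path. As for the course of the path, the path has a single stage.

How far have the bonds come? A convention is needed: the bond orders are of Wiberg's kind, in the IAO basis and the charges are IAO charges, at B3LYP-D3(BJ)/def2-SVP. By that count, on average the three forming and breaking bonds stand at 38% of their change in bond order at the transition state. The calculation also gives a synchronicity of 0.97 at the transition state. The oxygen side shows C2-O9 with a bond order of 1.19 at the transition state.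

Now the energy. The convention: energies are given in electronic energy at ωB97M-V/def2-TZVP//B3LYP-D3(BJ)/def2-SVP in the gas phase, unless something else is named, and a barrier is counted from the minimum at the reactant end of the path. For the climb the calculation gives an 84.7 kcal/mol barrier in electronic energy above the minimum at the reactant end of the path at ωB97M-V/def2-TZVP//B3LYP-D3(BJ)/def2-SVP in the gas phase. For the step as a whole it gives a reaction energy of 62.2 kcal/mol in electronic energy between the minima at the two ends of the path at ωB97M-V/def2-TZVP//B3LYP-D3(BJ)/def2-SVP in the gas phase.

I go through the guesses one by one. On the height: the blind forecast of 68.0 kcal/mol for the barrier in electronic energy above the minimum at the reactant end of the path at ωB97M-V/def2-TZVP//B3LYP-D3(BJ)/def2-SVP in the gas phase came out 16.7 kcal/mol too low. On the new bond to hydrogen: the blind forecast of 1.30 Å for N4-H2 at the transition state came out 0.01 Å too short, which counts as a hit. On the leaving nitrogen: the forecast of 2.00 Å for C2-N4 came out 0.16 Å too short. On the place of the saddle point: the blind forecast that the transition state would be late does not hold: this is an early transition state.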